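The trifluoromethyl member: `CS[C:7](=[S:1])[O:6][C@@H:4](C(F)(F)F)[CH3:8]>>CS[C:7]([SH:1])=[O:6].FC(F)(F)[CH:4]=[CH2:8]`

The tert-butyl member: `CS[C:7](=[S:1])[O:6][C@@H:4](C(C)(C)C)[CH3:8]>>CS[C:7]([SH:1])=[O:6].CC(C)(C)[CH:4]=[CH2:8]`

The two reactions drawn here belong to one class: read from left to right, each is a Chugaev elimination.

The single change sits at C4: it bears a trifluoromethyl group in the trifluoromethyl member and a tert-butyl group in the tert-butyl member, and everything else in the two drawings is identical. Each reactant is a xanthate. C7 is the thiocarbonyl carbon, double-bonded to S1, with a methylthio group on one side and O6 on the other. O6 leads to C4, a secondary carbon that carries the varied group and the methyl carbon C8, and H8 is one of the hydrogens on C8. In both reactions H8-S1 forms, while H8-C8 and C4-O6 break. C8-C4 rises to a double bond, O6-C7 rises to a double bond, and C7-S1 drops to a single bond. S1, C7, O6, C4, C8 and H8 make up the ring of six atoms at the transition state. The varied group stands directly on C4, a reacting atom, outside that ring. Two products leave each reaction: the same thioacid in both, with S1 now carrying the former H8, and an alkene whose double bond joins C4 and C8, with the varied group still on C4.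

Each structure is the one optimised at B3LYP-D3(BJ)/def2-SVP, whatever the level of its energy; a barrier means, for both members, the height above the reactant at its lowest located minimum; the numbers compared are electronic energies in the gas phase; two barriers that lie 1.0 kcal/mol or less apart count as too close to call.

The barriers at M06-2X/def2-TZVP are 50.3 kcal/mol for the trifluoromethyl member and 39.2 kcal/mol for the tert-butyl member: the tert-butyl member has the lower one, by 11.1 kcal/mol.

The trifluoromethyl member's barrier stands at 48.7 kcal/mol and the tert-butyl member's at 37.5 kcal/mol at ωB97M-V/def2-TZVP: the two lie 11.2 kcal/mol apart, and the tert-butyl member has the lower barrier.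

From M06-2X/def2-TZVP to ωB97M-V/def2-TZVP the trifluoromethyl member's barrier moves by -1.6 kcal/mol and the tert-butyl member's by -1.7 kcal/mol; the gap, the tert-butyl member's barrier less the trifluoromethyl member's, goes from -11.1 kcal/mol to -11.2 kcal/mol: a move of 0.1 kcal/mol.

For the 74 pairs counted in this class, which 90 reactions make up, the same change of level moves a barrier by 1.7 kcal/mol in the median and a pair's gap by 0.3 kcal/mol, sizes without sign; eight of ten gaps move by 0.5 kcal/mol or less; 55 of the pairs have a gap that is called at M06-2X/def2-TZVP: at ωB97M-V/def2-TZVP the order is kept in 51 of these, turned round in none and too close to call in 4; this pair is one of those counted.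

Turning to a further pair of the class, the gap at M06-2X/def2-TZVP stands for the gap at ωB97M-V/def2-TZVP, give or take 0.5 kcal/mol in eight cases of ten; the barriers themselves move at least twice as far: 1.7 kcal/mol in the median against 0.3 kcal/mol; how true either level is lies outside these numbers.

This pair's own move of the gap, 0.1 kcal/mol, lies within the 0.5 kcal/mol of eight in ten; the order of the two holds, with the tert-butyl member the lower at M06-2X/def2-TZVP as at ωB97M-V/def2-TZVP.

How often such an estimate holds was counted on some computed cases of the class; for further cases it may hold less often.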